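Start with the groups on and next to the reacting atoms, and for that you need the reaction in front of you: `C[C:3]1=[CH:2][C:4](=O)[C@:7]1(C)c1ccoc1>>C/[C:3]([CH:2]=[C:4]=O)=[C:7](/C)c1ccoc1`. As drawn, from left to right, this step is an electrocyclic ring opening of a cyclobutenone to a vinylketene.

What do you see on the left? A ring of four carbon atoms: C3, C2, C4 and C7. C4 is the carbonyl carbon, with its oxygen outside the ring. C2 carries one hydrogen and stands between C4 and C3. C3 carries a methyl group and is joined to C2 by the ring's double bond. And C7? It is a quaternary carbon with four different neighbours: C3, C4, a methyl group and a furan ring, attached through a furan carbon that has no bond to the furan oxygen. As drawn, C7 is a stereocentre, and it links the carbonyl carbon to the methyl-bearing alkene carbon.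

Which bonds have to change? Read around the ring. C4-C7, the single bond between the carbonyl carbon and the quaternary carbon, breaks, and the ring is open. C2-C3 drops to a single bond. C4-C2 rises to a double bond, and C3-C7 rises to a double bond.

What is new on the right? An open chain stands in place of the ring. C4 now bears two double bonds, one to its oxygen and one to C2, and this is the ketene end. C7 is now an alkene carbon bearing its methyl group and the furan ring, and the drawn product places the two methyl groups trans across C3-C7.

Both barriers are electronic energies in the gas phase, counted from the minimum at the reactant end of the path, on geometries from B3LYP-D3(BJ)/def2-SVP. 25.5 kcal/mol at B3LYP/def2-SVP, 25.1 kcal/mol at B3LYP-D3(BJ)/def2-SVP: this step's barrier moves by -0.4 kcal/mol between the two. The class's own record, 95 steps computed alike: a median move of -0.6 kcal/mol, eight of ten from -1.0 kcal/mol to -0.3 kcal/mol: this step lies inside that span. A next step of this class computed alike: its barrier at B3LYP/def2-SVP plus the class's median, give or take 0.4 kcal/mol, is what to expect at B3LYP-D3(BJ)/def2-SVP: it held in eight of ten or more of these steps. On this step itself 25.5 kcal/mol with the median added gives 24.9 kcal/mol, 0.2 kcal/mol from the 25.1 kcal/mol at B3LYP-D3(BJ)/def2-SVP: within that allowance; taken as it is, the barrier at B3LYP/def2-SVP misses that at B3LYP-D3(BJ)/def2-SVP by 0.4 kcal/mol; this step is itself among the 95 steps counted.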